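`[c:8]1(c(F)cc([cH:6][c:10]1-[c:2]1[c:7](c2n(c[c:9]1[F:3])c(C(C)C)nn2)[F:5])C(NC1CC1)=O)[CH3:1]`

Start with the rings, as they answer your question of what moves in this molecule. A five-membered ring holding three nitrogens and carrying an isopropyl group is fused to a six-membered ring, and the fusion runs through one shared carbon and one shared nitrogen. That fused pair is joined by a single bond, C10-C2, to a benzene ring. The benzene ring also carries a fluorine and an amide whose nitrogen bears a cyclopropyl ring, and both of these stand away from the joint. Here is the molecule, one drawing for both start and end: `[c:8]1(c(F)cc([cH:6][c:10]1-[c:2]1[c:7](c2n(c[c:9]1[F:3])c(C(C)C)nn2)[F:5])C(NC1CC1)=O)[CH3:1]`

What happens here is a rotation around the bond linking two aromatic rings, through the plane. The whole motion is a turn about C10-C2, and each ring travels as a unit with its groups. Both geometries and energies were taken from a neural network potential named OrbMol v2. The isopropyl group and the amide simply ride along, which leaves our attention for the atoms at the joint. Of the four atoms beside the axis, C9 bears a fluorine, C7 bears a fluorine, C8 bears a methyl group and C6 bears a hydrogen. Going through the plane brings C8 past C7 and C6 past C9.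

The drawing leaves several questions open. How far from the plane do the rings sit at each stage, and how far do they get from it at the top of the path? In the form it leaves the twist about C10-C2 is about 60°, at the saddle point 4°, in the form it reaches about 60°. The torsion angle C8-C10-C2-C9 is 176° at the transition state. Does the joining bond stretch on the way through? C10-C2 passes from 1.49 Å in the form it leaves to 1.52 Å at the saddle and to 1.49 Å in the form it reaches. Does the benzene ring lean away at the joint? The angle C6-C10-C2 reads 116° at the saddle, against 118° in the form it leaves and 118° in the form it reaches.

Which atoms come nearest as the rings go by? Keep in mind that H1 belongs to the methyl group, and then read the two passing sites in turn. Where C8 passes C7, the nearest approach is H1···F5 at 2.18 Å. Where C6 passes C9, the nearest approach is H6···F3 at 1.89 Å.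

The potential approximates ωB97M-V with def2-TZVPD. Now for the question that matters most to you: how much does the passage cost?

The measure is gas-phase electronic energy, from the starting minimum, except where stated. The path climbs to a barrier of 21.7 kcal/mol in electronic energy. The barrier comes from one starting conformer. Once heat and entropy enter the count, the same step carries 23.4 kcal/mol as the free energy of activation at 298 K (low modes treated after Grimme). Do the two ends of the path differ? The end minus the start comes to 0.1 kcal/mol in electronic energy, and the two count as level. The free energy of the step at 298 K comes to 0.1 kcal/mol. Only this passage was computed, not the one that brings C8 past C9.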